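`C[C:4]#[CH:1].Fc1c(F)c(F)c([S:7][OH:6])c(F)c1F`

C1-H6 and C4-S7 have to be made and O6-H6 has to be broken in `C[C:4]#[CH:1].Fc1c(F)c(F)c([S:7][OH:6])c(F)c1F>>C[C:4](=[CH2:1])[S@:7](c1c(F)c(F)c(F)c(F)c1F)=[O:6]`.

As drawn, from left to right, this step is a syn addition of a sulfenic acid to an alkyne over five centres, giving the vinyl sulfoxide.

Notes for later, starting on the left of the drawing, where there are two separate molecules. The first, `[CH:1]#[C:4]C`, is propyne, a terminal alkyne. C1 is its terminal carbon and carries one hydrogen of its own, and C4 is the internal carbon, bearing the methyl group. C1-C4 is drawn as a triple bond here. The second, `[OH:6][S:7]c1c(F)c(F)c(F)c(F)c1F`, is a sulfenic acid with a pentafluorophenyl group on sulfur: a six-carbon ring with fluorine on five positions and S7 on the sixth. The hydroxyl oxygen on S7 is O6, and H6 is its hydrogen. Neither molecule carries a formal charge as drawn.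

The right side is one molecule, `[CH2:1]=[C:4](C)[S@@:7](=[O:6])c1c(F)c(F)c(F)c(F)c1F`, the vinyl sulfoxide. C1 is now a methylene end, with its own hydrogen and the former H6 on it. C1-C4 is drawn as a double bond on this side. The pairing matters: the hydrogen ends up on the terminal carbon and the sulfur on the internal one, and the drawing does not have the reverse pairing, with H6 on C4 and S7 on C1. O6 has lost its hydrogen and is the sulfinyl oxygen, its link to sulfur drawn double, where the acid has it single. S7 is marked as a stereocentre in the drawing of the product, with a defined configuration; on the left it has none.

Everything here is at B3LYP-D3(BJ)/def2-SVP in the gas phase, the geometries and harmonic frequencies too; the class is one in which two molecules become one; both reaction energies are differences between the separate, relaxed molecules of the two sides, product side less reactant side. In electronic energy the reaction energy is -21.5 kcal/mol, with zero-point energy -18.8 kcal/mol: this step's correction comes to +2.7 kcal/mol. Zero-point energy is what vibrations hold even at absolute zero; where two molecules join, part of their translation and rotation turns into new vibrations, which add to the product side's zero-point energy. Over 22,029 computed steps of every class in which two molecules become one (up to 28 non-hydrogen atoms), around a median of +4.5 kcal/mol, four in five of the corrections lie from +3.4 kcal/mol to +5.6 kcal/mol; without a class to go by, the estimate is the electronic reaction energy plus 4.5 kcal/mol, give or take 1.1 kcal/mol. That margin comes from the classes counted, most of them cycloadditions, and holds less often outside them. In this class by itself 289 steps are counted: a median correction of +2.9 kcal/mol, with four in five from +2.7 kcal/mol to +3.1 kcal/mol; this step lies at the lower end of that range. The finer rule puts the reaction energy with zero-point energy of a further step of the class at its electronic reaction energy plus 2.9 kcal/mol, margin 0.2 kcal/mol, as far as that range reaches from the median; the two margins come from how far the corrections scatter; the error of the level itself is in neither. Here the rule by the count of molecules yields -17.0 kcal/mol and the calculation -18.8 kcal/mol: a gap of 1.8 kcal/mol, outside that rule's margin of 1.1 kcal/mol. With the class's median instead, -21.5 kcal/mol plus 2.9 kcal/mol makes -18.6 kcal/mol, 0.2 kcal/mol away from the computed -18.8 kcal/mol, inside the class's margin of 0.2 kcal/mol; on this step the class's rule is the closer of the two.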